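`CCN1C[C@H:9]1[CH2:2][OH:4]`

Look at the bonds that have to change in this step: C9-H4 forms, O4-H4 breaks and C9-C2 breaks, and in the same step C2-O4 rises to a double bond. What does that look like on the structures? You start from `CCN1C[C@H:9]1[CH2:2][OH:4]`, which has a three-membered ring of one nitrogen and two carbons. An ethyl group stands on the nitrogen, and the ring carbon C9 carries a hydroxymethyl arm. In that arm, C2 is bonded to O4, and O4 is bonded to H4. Now follow the atoms. H4 travels from O4 to C9, while C2 leaves the ring carbon and stays bonded to O4. One molecule goes in and two come out: `CCN1CC1` and `C=O`.

Where do you find all of this at once? At the saddle point, where the reacting atoms C9, C2, O4 and H4 form a ring of four atoms. The saddle point and the minima on both sides were optimised at B3LYP-D3(BJ)/def2-SVP, and every other level here is a single point on those geometries. Two questions are open. How high is the barrier, and how far does its number differ from level to level?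

Fix the convention now: energies are given in electronic energy at B3LYP-D3(BJ)/def2-SVP in the gas phase, unless something else is named, and a barrier is counted from the minimum at the reactant end of the path.

Take the shifts ahead of the barriers. Start with the level that keeps the basis set of the geometry's own level. Set against B3LYP-D3(BJ)/def2-SVP, B3LYP/def2-SVP//B3LYP-D3(BJ)/def2-SVP moves the barrier, counted from the minimum at the reactant end of the path, by 0.5 kcal/mol, which counts as about the same, both in electronic energy in the gas phase. Now take the level with another functional and another basis set. Set against B3LYP-D3(BJ)/def2-SVP, M06-2X/def2-TZVP//B3LYP-D3(BJ)/def2-SVP raises the barrier, counted from the minimum at the reactant end of the path, by 1.4 kcal/mol, both in electronic energy in the gas phase.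

And the barriers themselves? With the saddle point and the minima on both sides kept as optimised at B3LYP-D3(BJ)/def2-SVP, the barrier in electronic energy above the minimum at the reactant end of the path in the gas phase comes to 94.9 kcal/mol at B3LYP-D3(BJ)/def2-SVP, 94.5 kcal/mol at B3LYP/def2-SVP and 96.3 kcal/mol at M06-2X/def2-TZVP.

Now turn to the far end of the path. How do the two products stand against the reactant? For the geometry's own level, the calculation gives a reaction energy of 15.0 kcal/mol in electronic energy between the minima at the two ends of the path at B3LYP-D3(BJ)/def2-SVP in the gas phase. The single point with the same basis set comes to a reaction energy of 14.8 kcal/mol in electronic energy between the minima at the two ends of the path at B3LYP/def2-SVP//B3LYP-D3(BJ)/def2-SVP in the gas phase. The remaining level, with its other functional and basis set, arrives at a reaction energy of 18.5 kcal/mol in electronic energy between the minima at the two ends of the path at M06-2X/def2-TZVP//B3LYP-D3(BJ)/def2-SVP in the gas phase.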